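`[CuH:1]<-1(<-[CH2:4]=[CH:2]1[C@H]1N(c2c(cc(Cl)cc2)C(C1)=O)C(=O)OC)<-[C]1N(C)C(C)=C(C)N1C`

You asked what this copper hydride does, and the answer starts at the metal, where the hydrogen H1 and the alkene C2-C4 sit on Cu1, as drawn here: `[CuH:1]<-1(<-[CH2:4]=[CH:2]1[C@H]1N(c2c(cc(Cl)cc2)C(C1)=O)C(=O)OC)<-[C]1N(C)C(C)=C(C)N1C>>[Cu:1]([CH2:4][CH2:2][C@@H]1CC(=O)c2c(N1C(=O)OC)ccc(c2)Cl)<-[C]1N(C(C)=C(N1C)C)C`. In the starting complex Cu1 carries a tetramethyl imidazolylidene carbene. The alkene is held side-on, with C4 a bare methylene end and C2 carrying the rest of the substrate. That rest is a six-membered ring holding a nitrogen and a ketone, fused to a benzene ring with a chlorine on it, and the ring nitrogen bears a methyl carbamate. The step is the shift of a hydride from copper to the inner carbon of a bound alkene. Which atoms move? As the drawing has it, C2-H1 forms while Cu1-H1 and Cu1-C2 break. Cu1 finishes bonded to C4 as an alkyl copper, with C2-C4 now a single bond. Which way round does the addition go? The drawing fixed the direction of addition, the calculation did not choose it, and the direction that puts Cu1 on C2 is not told here. Did any other part of the substrate get a try? No other reactive group of the molecule was tried. Which spin state applies? The complex was treated as a singlet at all three points. OrbMol v2 (a neural network potential) gave the energies and structures; the potential was trained to reproduce ωB97M-V/def2-TZVPD, and a small network, taught at that level on copper hydride insertions that leave copper on the inner carbon and on like steps at other metals, but on none that leave copper on the end carbon, corrected both geometries and energies. How does the shape run along the path? In the first minimum Cu1-H1 is 1.57 Å, at the saddle point 1.61 Å. Cu1-C2 goes from 2.02 Å in the first minimum to 2.03 Å at the saddle point. C2-C4 is 1.38 Å in the first minimum and 1.44 Å in the transition state. C2-H1 measures 1.59 Å at the saddle. And in the second minimum? Bond lengths at the end are not given, as too few were checked. What does the step cost? Values are gas-phase electronic energy, counted from the starting minimum. The hydride shift has a 12.2 kcal/mol barrier. The path began from a single starting conformer. The end lies 22.0 kcal/mol below the start. Zero-point energy is left out of the electronic energies, while a hydrogen moves in this step.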